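A: Begin with what the forecaster could see. It had the two drawn structures, `[H]/N=C/CC(N)N` going to `[H]/N=C(\N)CCN`, the list of bonds that change, and the method. It saw no energy, no geometry and no charge from the calculation.

B: Then read the drawing for me.

A: With labels the reaction is `[H]/[N:7]=[CH:1]/C[CH:3](N)[NH2:6]>>[H]/[N:6]=[C:3](\N)C[CH2:1][NH2:7]`. C3 carries two amino groups and the hydrogen H3. A methylene carbon joins C3 to the imine carbon C1, and C1 is doubly bonded to N7. In the step C3-H3 breaks and C1-H3 forms. N6-H6 breaks and N7-H6 forms. In the drawn product C3-N6 rises to a double bond, and C1-N7 drops to a single bond.

B: Two hydrogens travel in the same step. How did the forecaster reason toward a barrier?

A: The forecaster pictured H3 as hydride-like, and it reasoned that H6 would travel as a proton around a six-membered arrangement. It thought that the two motions would help each other. The forecaster reasoned that the second amino group on C3 should steady the positive character growing there. It expected the passage of H3 over the methylene carbon to be tight and costly. On that reasoning the forecaster expected a high barrier, though it thought that the product would be the better tautomer.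

B: And the geometry?

A: The forecaster judged the transfer of H3 to be the harder motion, so it expected that motion to be the more advanced one. It guessed that H3 would sit about midway between its two carbons. The forecaster thought that the transfer of H6 would be easier and should be somewhat less advanced. It reasoned that a moderately exothermic step with a high barrier should have a transition state near the middle of the path.

B: Now the calculation. What kind of saddle point is it?

A: The reacting atoms form a ring of six atoms there, and the optimised structure has a single imaginary frequency of 1040i cm-1. In that mode C3-H3 makes up 53% of the stretching of the four forming and breaking bonds in the imaginary mode, and C1-H3 makes up 40% of the stretching of the four forming and breaking bonds in the imaginary mode.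

B: So take C3-H3. How long is it?

A: The path starts from a C3-H3 distance of 1.11 Å at the reactant end of the path. At the saddle point the computed structure has a C3-H3 distance of 1.74 Å at the transition state. The forecast of 1.35 Å for C3-H3 was 0.39 Å too short.

B: Where is H3 relative to its new partner?

A: The calculation places it at a C1-H3 distance of 1.50 Å.

B: And the other hydrogen?

A: H6 begins with an N6-H6 distance of 1.02 Å at the reactant end of the path. The saddle point shows an N6-H6 distance of 1.07 Å at the transition state and an N7-H6 distance of 1.75 Å. On this length, the forecast of 1.25 Å for N6-H6 was 0.18 Å too long.

B: Lengths are one measure. What do the bond orders say?

A: A word on definitions: the charges are IAO charges and the bond orders are of Wiberg's kind, in the IAO basis, at B3LYP-D3(BJ)/def2-SVP. For the two breaking bonds, the bond order of N6-H6 at the transition state, 0.74, is larger than that of C3-H3, 0.29. For the two forming bonds, the bond order of N7-H6 at the transition state, 0.16, is smaller than that of C1-H3, 0.47.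

B: Does the charge on H3 move?

A: The analysis has H3 with a charge of 0.10 e at the reactant end of the path and H3 with a charge of -0.13 e at the transition state. Its old partner is C3 with a charge of 0.12 e at the reactant end of the path and C3 with a charge of 0.28 e at the transition state.

B: What is the sequence along the path?

A: The path has a single stage. Within it, along the path C3-H3 changes before N6-H6, and along the path N6-H6 and N7-H6 change together.

B: How high is the climb?

A: The convention comes with it: energies are given in electronic energy at ωB97M-V/def2-TZVP//B3LYP-D3(BJ)/def2-SVP in the gas phase, unless something else is named, and a barrier is counted from the minimum at the reactant end of the path. The saddle point stands for a 59.6 kcal/mol barrier in electronic energy above the minimum at the reactant end of the path at ωB97M-V/def2-TZVP//B3LYP-D3(BJ)/def2-SVP in the gas phase. The blind forecast of 42.0 kcal/mol for the barrier in electronic energy above the minimum at the reactant end of the path at ωB97M-V/def2-TZVP//B3LYP-D3(BJ)/def2-SVP in the gas phase was 17.6 kcal/mol too low.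

B: And the two ends?

A: The computed path connects them with a -10.3 kcal/mol reaction energy in electronic energy between the minima at the two ends of the path at ωB97M-V/def2-TZVP//B3LYP-D3(BJ)/def2-SVP in the gas phase.

B: That leaves the place of the saddle point on the path.

A: By bond order, on average the four forming and breaking bonds stand at 38% of their change in bond order at the transition state. As to its position, the blind forecast that the transition state would be central does not hold: the saddle point is early.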